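Two six-membered rings carry the same four nitrogens and differ in one group. The reaction as drawn for the bromo member is `Br[c:11]1[n:1][n:9][cH:10][n:6][n:4]1.CO[C:3]#[CH:8]>>CO[C:3]1=[CH:8][C@@H:10]2[N:9]=[N:1][C@@:11]1(Br)[N:4]=[N:6]2`. Bromine sits on C11, and the isopropoxy member `CC(C)O[c:11]1[n:1][n:9][cH:10][n:6][n:4]1` has its oxygen on that same carbon. The partner in both is `[CH:8]#[C:3]OC`, with the methoxy group on C3 and a hydrogen on C8. Two bonds form, C11-C3 and C10-C8. The varied group stands on an atom that gains a bond.

What should that group do to the barrier? The forecaster reasoned that the four ring nitrogens would make the ring a ready acceptor of electron density from the alkyne. It thought bromine would leave the ring about as electron-poor as before. It reasoned that the oxygen of the isopropoxy group would push electron density into the ring and onto C11, the carbon under attack from C3. The forecaster expected the bromo member to have the lower barrier, and it expected a definite gap between the two.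

The setting, unless another is named: electronic energy, ωB97M-V/def2-TZVP//B3LYP-D3(BJ)/def2-SVP, the gas phase, with a barrier measured from the separated molecules. The blind forecast that the bromo member would have the lower barrier holds: the barrier in electronic energy above the separated molecules at ωB97M-V/def2-TZVP//B3LYP-D3(BJ)/def2-SVP in the gas phase for the bromo member, 16.0 kcal/mol, is lower than that for the isopropoxy member, 17.6 kcal/mol. On the size of the gap, the blind forecast of 5.0 kcal/mol for the gap by which the bromo member would lie below the other, both barriers taken in electronic energy above the separated molecules at ωB97M-V/def2-TZVP//B3LYP-D3(BJ)/def2-SVP in the gas phase, came out 3.4 kcal/mol too large. From one member to the other, the barrier in electronic energy above the separated molecules at ωB97M-V/def2-TZVP//B3LYP-D3(BJ)/def2-SVP in the gas phase of the isopropoxy member lies 1.6 kcal/mol above that of the bromo member. Read at the geometry's own level, the barrier in electronic energy above the separated molecules at B3LYP-D3(BJ)/def2-SVP in the gas phase for the isopropoxy member, 11.6 kcal/mol, is higher than that for the bromo member, 9.7 kcal/mol.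

Where does the path end? Each member closes to a bridged product, for the bromo member `COC1=C[C@H]2N=N[C@]1(Br)N=N2`. The reaction energy in electronic energy between the separate, relaxed molecules of the two sides at ωB97M-V/def2-TZVP//B3LYP-D3(BJ)/def2-SVP in the gas phase for the bromo member, -48.1 kcal/mol, is lower than that for the isopropoxy member, -42.4 kcal/mol.

Now the transition state. The charges are IAO charges and the bond orders are of Wiberg's kind, in the IAO basis, at B3LYP-D3(BJ)/def2-SVP. The transition state is early in both members. The bond to ask about is C11-C3, the one that forms on the carbon bearing the varied group. C10-C8 is further along than C11-C3 at the transition state of the bromo member, and at the transition state of the isopropoxy member, C11-C3 is less advanced than C10-C8. The two members are about the same in the share of its change in bond order that C11-C3 has made, the share of its change in bond order that C10-C8 has made, the charge on C10 and the charge on C8, all at the transition state.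

What remains is the charge on the two carbons of that bond. At the carbon bearing the varied group, the charge on C11 at the transition state of the bromo member, 0.06 e, is more negative than that at the transition state of the isopropoxy member, 0.33 e. Its partner across the forming bond is C3, and the charge on C3 at the transition state of the isopropoxy member, 0.19 e, is more negative than that at the transition state of the bromo member, 0.23 e.

Does the charge on C3 go along with the barrier in this pair?

In this pair the lower barrier in electronic energy above the separated molecules at ωB97M-V/def2-TZVP//B3LYP-D3(BJ)/def2-SVP in the gas phase goes with the more positive charge on C3 at the transition state.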